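What barrier does the step `Clc1ccc(/[CH:6]=[CH:3]/C(=O)c2cc(Cl)c([nH]2)Cl)cc1.[cH:7]1[cH:8][cH:1]o[cH:2]1>>Clc1cc([nH]c1Cl)C([C@H:3]1[C@@H:6]([C@H:1]2[CH:8]=[CH:7][C@@H:2]1O2)c1ccc(cc1)Cl)=O` have, and what are the lengths of its new carbon-carbon bonds at the transition state?

In the drawn substrate, C3 and C6 are the carbons of the alkene. C3 bears the carbonyl group, whose other side carries the dichloropyrrole ring, and C6 bears the chlorophenyl group. In the furan, C1 and C2 are the carbons next to the ring oxygen, with C8 joined to C1 and C7 joined to C2. In the product, C6 is bonded to C1, C3 is bonded to C2, and the oxygen bridges C1 and C2. The new bonds are C6-C1 and C3-C2. C3-C6 drops to a single bond, and C8-C7 becomes a double bond. Read left to right, the step is a Diels-Alder reaction.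

The forecaster had the structures, the changing bonds, the method and the questions, and no number. The forecaster reasoned that furan should be a poor diene because the reaction would sacrifice the stabilization of its ring. It expected the acyl group, which it took to be made stronger by the dichloropyrrole ring (probably a mistake, since that ring is a π donor to the carbonyl), to help somewhat by lowering the acceptor orbital of the alkene. The forecaster thought that the aryl group on C6 would work against this, since its conjugation with the alkene would be lost. The forecaster reasoned that the attraction between the bound partners would be banked beforehand, and that this would raise the apparent barrier.

For the geometry, the forecaster argued that the carbonyl group would polarize the alkene and make C6 the electrophilic end. It reasoned that electron flow from furan should therefore make C6-C1 the shorter bond at the saddle point. It expected charge developing at C3 to spread into the carbonyl group, and that this would let C3-C2 stay longer. The forecaster judged that the aryl group on C6 could stabilize positive character there, but that polarization by the acyl group should dominate.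

A neural network potential named OrbMol v2 produced the energies and geometries. The potential was fitted to ωB97M-V/def2-TZVPD. A small network trained on like steps at the potential's target DFT level corrected both geometries and energies. The scale is gas-phase electronic energy, from the complex of the two partners.

For the energy of the step, the calculation gives a -4.5 kcal/mol reaction energy from start to end of the path. The partners must clear a barrier that comes to 24.3 kcal/mol. The blind forecast of 25.0 kcal/mol for the barrier lies 0.7 kcal/mol over the calculated value. Only one starting arrangement and conformer of the partners was followed.

Wiberg bond orders and charges come from GFN2-xTB. At the transition state the new bonds show a C6-C1 bond order of 0.45 in the transition state and a C3-C2 bond order of 0.30. On the alkene side the same structure has a C3-C6 bond order of 1.35. The furan ring there has a C1-C8 bond order of 1.26, a C8-C7 bond order of 1.56 and a C7-C2 bond order of 1.32.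

Distances come next. In the product the new bonds measure a C6-C1 distance of 1.56 Å at the end of the path and a C3-C2 distance of 1.57 Å at the product end of the path. The transition state itself has C6-C1 of length 1.97 Å at the transition state. The guess of 2.05 Å for C6-C1 is 0.08 Å longer than the calculated value. The other new bond comes in with a C3-C2 distance of 2.25 Å in the transition state. The guess of 2.48 Å for C3-C2 is 0.23 Å longer than the calculated value. The carbonyl group on the alkene lies under the diene (endo), and the other approach is not told here.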